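The methoxycarbonyl member: `[CH:6]#[N+:4][CH2-:2].COC(=O)[CH:5]=[CH2:9]>>COC(=O)[C@H:5]1[CH2:2][N:4]=[CH:6][CH2:9]1`

The cyanomethyl member: `[CH:6]#[N+:4][CH2-:2].N#CC[CH:5]=[CH2:9]>>N#CC[C@@H:5]1[CH2:2][N:4]=[CH:6][CH2:9]1`

The two reactions shown share their class: either one, taken from left to right as drawn, is a 1,3-dipolar cycloaddition of a nitrile ylide to an alkene.

Both reactions hold the same nitrile ylide on the left-hand side: a chain of C6, N4 and C2 with a carbon-nitrogen triple bond at C6, a positive formal charge on N4 and a negative one on C2. Its partner in each reaction is an alkene with a double bond between C5 and C9. The right-hand side of each reaction is a single molecule, a five-membered ring of C5, C2, N4, C6 and C9. The new bonds are C6-C9 and C2-C5. C9-C5 drops to a single bond, the triple bond at C6 appears as a carbon-nitrogen double bond, and both formal charges are gone. The changed group is the substituent on C5: a methoxycarbonyl group in the methoxycarbonyl member, a cyanomethyl group in the cyanomethyl member. On both sides of each reaction, this group is bonded directly to C5, an atom whose bonds change.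

Which member has the lower, that is the more negative, reaction energy is said only for differences above 1.0 kcal/mol; one definition serves both members: right-hand side less left-hand side, taken between the separate, relaxed molecules of the two sides; in the solvent model no structure is relaxed again: reactants and products stand as optimised in the gas phase; the four reaction energies are electronic energies, computed at B3LYP-D3(BJ)/def2-SVP. In the gas phase the reaction energy of the methoxycarbonyl member is -70.2 kcal/mol and that of the cyanomethyl member -71.3 kcal/mol: the cyanomethyl member is lower in reaction energy by 1.1 kcal/mol. The methoxycarbonyl member has a reaction energy of -69.6 kcal/mol in a conductor-like polarizable continuum model of acetonitrile, the cyanomethyl member one of -71.3 kcal/mol; the difference comes to 1.7 kcal/mol, and the lower value belongs to the cyanomethyl member. On paper, the cyanomethyl member's reaction forwards and the methoxycarbonyl member's backwards add up to an exchange, whose energy is the cyanomethyl member's reaction energy less the methoxycarbonyl member's. The methoxycarbonyl member's reaction energy shifts by +0.6 kcal/mol between the gas phase and the conductor-like model of acetonitrile; the cyanomethyl member's shifts by 0.0 kcal/mol; the difference was -1.1 kcal/mol and becomes -1.7 kcal/mol: a change of 0.6 kcal/mol. The count for this class covers 328 pairs built from 315 reactions: a reaction energy shifts by 0.5 kcal/mol in the median, a difference by 0.4 kcal/mol (sizes only); eight in ten differences change by 0.7 kcal/mol at most; of 225 pairs with a lower member in the gas phase, that member is still the lower in the conductor-like model of acetonitrile in 216, the other one in none, and the call is too close in 9; the pairs counted for the class include this pair. Given a further pair from this class, estimate the difference in the conductor-like model of acetonitrile by the one in the gas phase; eight times out of ten the two lie within 0.7 kcal/mol; of the 225 ranked pairs the ranking survives in 216; a difference changes by 0.4 kcal/mol in the median, a reaction energy on its own shifts by 0.5 kcal/mol: more, though not twice as much; whether the continuum model is right in itself, these counts do not say. This pair: a change of 0.6 kcal/mol in the difference, within the 0.7 kcal/mol that covers eight pairs in ten; in the gas phase as in the conductor-like model of acetonitrile, the lower reaction energy belongs to the cyanomethyl member.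

How often such an estimate holds was counted on some computed cases of the class; for further cases it may hold less often.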